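The bonds to be made and broken stand in this drawing: `C[Si](C)(C)[C:9]1=[C:7](Cl)[CH2:5][C:4](=[O:8])[CH2:6]1>>C[Si](C)(C)[C:9]([C:7](Cl)=[CH2:5])=[CH2:6].[C-:4]#[O+:8]`. C5-C4 and C6-C4 break, so C4 leaves the five-membered ring with O8 attached. C4-O8 rises from a double bond to the triple bond of `[C-]#[O+]`. C5-C7 and C9-C6 each rise to a double bond, and C7-C9 drops to a single bond. What remains is an open chain of four carbons, C5, C7, C9 and C6, with the chlorine on C7 and the trimethylsilyl group on C9. The step drawn here, read from left to right, is a cheletropic loss of carbon monoxide from a cyclic ketone to a diene.

The geometry of the saddle point and of the minima on both sides comes from an optimisation at B3LYP-D3(BJ)/def2-SVP. Every other level named below is a single point on those geometries. Two questions are open. How high does the saddle point stand above `C[Si](C)(C)C1=C(Cl)CC(=O)C1`, and how much does that height differ from level to level?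

For the height itself, what follows is electronic energy at B3LYP-D3(BJ)/def2-SVP in the gas phase wherever nothing else is named, with each barrier counted from the reactant at its lowest located minimum. The saddle point of this step has a barrier in electronic energy above the reactant at its lowest located minimum at B3LYP-D3(BJ)/def2-SVP in the gas phase that comes to 54.3 kcal/mol.

Three further levels remain. Each is a single point, and each gets its own answer. The first of them gives a barrier in electronic energy above the reactant at its lowest located minimum at M06-2X/6-311+G(d,p)//B3LYP-D3(BJ)/def2-SVP in the gas phase that comes to 54.3 kcal/mol. The second brings a barrier in electronic energy above the reactant at its lowest located minimum at ωB97X-D/6-311+G(d,p)//B3LYP-D3(BJ)/def2-SVP in the gas phase that comes to 60.1 kcal/mol. The third yields a barrier in electronic energy above the reactant at its lowest located minimum at ωB97X-D/def2-TZVP//B3LYP-D3(BJ)/def2-SVP in the gas phase that comes to 59.7 kcal/mol.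

What lies at the other end of the step, with `C=C(Cl)C(=C)[Si](C)(C)C` and `[C-]#[O+]` as separate molecules? The optimised minima give a 33.3 kcal/mol reaction energy in electronic energy between the separate, relaxed molecules of the two sides at B3LYP-D3(BJ)/def2-SVP in the gas phase. The first single point has a 26.9 kcal/mol reaction energy in electronic energy between the separate, relaxed molecules of the two sides at M06-2X/6-311+G(d,p)//B3LYP-D3(BJ)/def2-SVP in the gas phase. The second supplies a 31.9 kcal/mol reaction energy in electronic energy between the separate, relaxed molecules of the two sides at ωB97X-D/6-311+G(d,p)//B3LYP-D3(BJ)/def2-SVP in the gas phase. The third gives a 31.2 kcal/mol reaction energy in electronic energy between the separate, relaxed molecules of the two sides at ωB97X-D/def2-TZVP//B3LYP-D3(BJ)/def2-SVP in the gas phase.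

How large is each difference from the barrier at the geometry's own level, in the order just used? For the first of the three, set against B3LYP-D3(BJ)/def2-SVP, M06-2X/6-311+G(d,p)//B3LYP-D3(BJ)/def2-SVP moves the barrier, counted from the reactant at its lowest located minimum, by 0.0 kcal/mol, which counts as about the same, both in electronic energy in the gas phase. For the second, set against B3LYP-D3(BJ)/def2-SVP, ωB97X-D/6-311+G(d,p)//B3LYP-D3(BJ)/def2-SVP raises the barrier, counted from the reactant at its lowest located minimum, by 5.8 kcal/mol, both in electronic energy in the gas phase. For the third, set against B3LYP-D3(BJ)/def2-SVP, ωB97X-D/def2-TZVP//B3LYP-D3(BJ)/def2-SVP raises the barrier, counted from the reactant at its lowest located minimum, by 5.4 kcal/mol, both in electronic energy in the gas phase.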